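`CO[C:2]1=[N:6][C@H:8](c2ccc(F)cc2)[CH2:3]1`

Notes to self: one saddle point, several barriers, and I want to keep them apart when I come back to this.

Start from the drawing. The reactant has a four-membered ring made of one nitrogen and three carbons. C2 carries the methoxy group and is double-bonded to N6. C8, the other neighbour of N6, carries one hydrogen and the fluorophenyl group, and it is a stereocentre. C3 is a methylene carbon that links C2 and C8, with no substituent of its own.

The step as drawn: `CO[C:2]1=[N:6][C@H:8](c2ccc(F)cc2)[CH2:3]1>>CO[C:2](/[N:6]=[CH:8]\c1ccc(F)cc1)=[CH2:3]`

Reading across the arrow, C3-C8 breaks and the ring is gone. C3-C2 rises to a double bond, which leaves a methylene end on C2. N6-C8 rises to a double bond, and C2-N6 drops to a single bond. C8 is then a flat imine carbon and the stereocentre has disappeared. The methoxy group and the fluorophenyl group stay on their carbons throughout.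

As drawn, from left to right, this step is a four-electron ring opening of a 1-azetine.

What is open? How high is the saddle point between these two structures? And once a height is quoted, which kind of energy is it, and what is it counted from?

First the convention for these notes: barriers are counted from the reactant at its lowest located minimum; unless something else is named they are given in electronic energy, in the gas phase, at ωB97M-V/def2-TZVP//B3LYP-D3(BJ)/def2-SVP. On that footing the step has a barrier in electronic energy above the reactant at its lowest located minimum at ωB97M-V/def2-TZVP//B3LYP-D3(BJ)/def2-SVP in the gas phase that comes to 42.5 kcal/mol.

Now go through the kinds of energy one at a time, starting from that bare value. Zero-point energy comes in next, and the step has a barrier in electronic energy with zero-point energy above the reactant at its lowest located minimum at ωB97M-V/def2-TZVP//B3LYP-D3(BJ)/def2-SVP in the gas phase that comes to 40.5 kcal/mol. Enthalpy is the following stop, with a barrier in enthalpy above the reactant at its lowest located minimum at ωB97M-V/def2-TZVP//B3LYP-D3(BJ)/def2-SVP in the gas phase that comes to 40.5 kcal/mol.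

The quantity that enters a rate comes next: the difference between the transition state and the reactant at a given temperature and standard state.

For this step the harmonic treatment has a barrier in free energy (harmonic, 1 atm) above the reactant at its lowest located minimum at ωB97M-V/def2-TZVP//B3LYP-D3(BJ)/def2-SVP in the gas phase that comes to 40.8 kcal/mol. Written as a shift, going from electronic energy to free energy (harmonic, 1 atm) at B3LYP-D3(BJ)/def2-SVP in the gas phase lowers the barrier, counted from the reactant at its lowest located minimum, by 1.7 kcal/mol. Switching the treatment of the low modes brings a barrier in free energy (low modes after Grimme, 1 atm) above the reactant at its lowest located minimum at ωB97M-V/def2-TZVP//B3LYP-D3(BJ)/def2-SVP in the gas phase that comes to 40.6 kcal/mol.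

Then the standard state. The harmonic treatment now has a barrier in free energy (harmonic, 1 M) above the reactant at its lowest located minimum at ωB97M-V/def2-TZVP//B3LYP-D3(BJ)/def2-SVP in the gas phase that comes to 40.8 kcal/mol. The treatment after Grimme has a barrier in free energy (low modes after Grimme, 1 M) above the reactant at its lowest located minimum at ωB97M-V/def2-TZVP//B3LYP-D3(BJ)/def2-SVP in the gas phase that comes to 40.6 kcal/mol.

What about the starting point of the count? Up to here every barrier began at the reactant at its lowest located minimum. The minimum at the reactant end of the path is a starting point of its own, and counting from there the calculation has a barrier in electronic energy above the minimum at the reactant end of the path at ωB97M-V/def2-TZVP//B3LYP-D3(BJ)/def2-SVP in the gas phase that comes to 42.6 kcal/mol.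

Finally, where the step leads.

The step has a 10.0 kcal/mol reaction energy in electronic energy between the minima at the two ends of the path at ωB97M-V/def2-TZVP//B3LYP-D3(BJ)/def2-SVP in the gas phase.

The calculation also has a 4.3 kcal/mol reaction energy in electronic energy between the minima at the two ends of the path at B3LYP-D3(BJ)/def2-SVP in the gas phase.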